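The nitro group of `O=[N+]([O-])[C:1]1=[CH:8][C@H:7]2O[C@@H:4]1[CH:2]=[CH:9]2` sits on C1, and C1 is joined by a double bond to C8, which carries one hydrogen. Next to C1 stands the bridgehead C4, next to C8 the bridgehead C7, and a single oxygen links C4 and C7. A second two-carbon bridge runs from C4 through C2 and C9 to C7, and its double bond carries only hydrogens. Each bridgehead holds one hydrogen, the oxygen and one carbon of each two-carbon bridge. The oxygen, the two bridgeheads and either two-carbon bridge make up a five-membered ring.

The structure offers two exits, and each of them breaks two carbon-carbon single bonds and releases one two-carbon bridge. Path 1 breaks C7-C9 and C4-C2: `O=[N+]([O-])[C:1]1=[CH:8][C@@H:7]2O[C@H:4]1[CH:2]=[CH:9]2>>O=[N+]([O-])[c:1]1[cH:8][cH:7]o[cH:4]1.[CH:9]#[CH:2]`. Here C2 and C9 leave as acetylene, `C#C`, and the remaining five-membered ring becomes the nitrofuran `O=[N+]([O-])[c:1]1[cH:8][cH:7]o[cH:4]1`, with the nitro group still on C1. Path 2 breaks C7-C8 and C4-C1: `O=[N+]([O-])[C:1]1=[CH:8][C@H:7]2O[C@@H:4]1[CH:2]=[CH:9]2>>O=[N+]([O-])[C:1]#[CH:8].o1[cH:7][cH:9][cH:2][cH:4]1`. Here C1 and C8 leave with the nitro group as the alkyne `C#C[N+](=O)[O-]`, and the ring of C2, C9, C7, C4 and the oxygen becomes plain furan, `c1ccoc1`. The reactants drawn for the two paths are mirror images, and either enantiomer can take either path.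

From these structures the forecaster reasoned that the products would decide most of the matter. It reasoned that a nitro group on a triple bond would be an electron-starved arrangement with nothing to spread the withdrawn charge into. It judged that the same group on the furan ring would be accommodated comfortably by conjugation. It expected the barriers to follow the energy of the pieces being formed. The forecaster expected that path 1 would have the lower barrier. It guessed a figure for the gap as well.

Unless something else is named, an energy here is an electronic energy at ωB97M-V/def2-TZVP on geometries from B3LYP-D3(BJ)/def2-SVP in the gas phase, and a barrier is counted from the reactant at its lowest located minimum. Now the two barriers. The blind forecast that path 1 would have the lower barrier holds: the barrier in electronic energy above the reactant at its lowest located minimum at ωB97M-V/def2-TZVP//B3LYP-D3(BJ)/def2-SVP in the gas phase on path 2, 46.9 kcal/mol, is higher than that on path 1, 40.8 kcal/mol. On the size of the gap, the blind forecast of 10.0 kcal/mol for the gap by which path 1 would lie below the other, both barriers taken in electronic energy above the reactant at its lowest located minimum at ωB97M-V/def2-TZVP//B3LYP-D3(BJ)/def2-SVP in the gas phase, came out 3.9 kcal/mol too large.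

Path 1 is favoured over path 2, of the paths computed, and the barrier in electronic energy above the reactant at its lowest located minimum at ωB97M-V/def2-TZVP//B3LYP-D3(BJ)/def2-SVP in the gas phase of path 1 lies 6.1 kcal/mol below that of path 2. The two exits end in different pairs of separate molecules, acetylene with the nitrofuran on one side and the nitro alkyne with furan on the other. Between these pairs, the reaction energy in electronic energy between the separate, relaxed molecules of the two sides at ωB97M-V/def2-TZVP//B3LYP-D3(BJ)/def2-SVP in the gas phase on path 1, 15.6 kcal/mol, is lower than that on path 2, 31.7 kcal/mol.

The geometry of each saddle point comes next, and with it the atoms of each departing bridge. The charges are IAO charges and the bond orders are of Wiberg's kind, in the IAO basis, at B3LYP-D3(BJ)/def2-SVP. On path 1 the stretched bonds are those that tie the unsubstituted bridge to the bridgeheads: C4-C2 at the transition state of path 1, 2.02 Å, is shorter than C7-C9, 2.29 Å. Along the reaction coordinate, the transition state of path 1 is central. On path 2 the stretched bonds are those that tie the nitro-bearing bridge to the bridgeheads: C7-C8 at the transition state of path 2, 2.13 Å, is shorter than C4-C1, 2.22 Å. For its position, the transition state of path 2 is late.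

The bridgeheads stay common ground: the two paths are about the same in the charge on C7 and the charge on C4, all at the transition state. The carbons of the departing bridges come next. The bridge leaving on path 1 shows C2 with a charge of -0.20 e at the transition state of path 1 and C9 with a charge of -0.20 e. The nitro group stands on C1, and the bridge leaving on path 2 shows C1 with a charge of -0.04 e at the transition state of path 2 and C8 with a charge of -0.19 e.

One further pair of barriers stands beside these: the barrier in electronic energy above the reactant at its lowest located minimum at B3LYP-D3(BJ)/def2-SVP in the gas phase on path 1, 35.5 kcal/mol, is lower than that on path 2, 40.6 kcal/mol.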